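Start at the reactant end of the path, with the step as drawn: `C1CC1[N+:4](=[CH2:3])[O-:5].CC(=O)N(C)C[C:8]#[CH:6]>>CC(=O)N(C)C[C:8]1=[CH:6][O:5][N:4](C2CC2)[CH2:3]1`. On the left stand two separate molecules, and a synthetic chemist can read both straight off the page. One of them is `[CH2:3]=[N+:4]([O-:5])C1CC1`. Its nitrogen, N4, carries a cyclopropyl ring, a double bond to the methylene carbon C3 and a single bond to O5; N4 bears a formal plus charge and O5 a formal minus charge. The other is `[CH:6]#[C:8]CN(C)C(C)=O`. It ends in a triple bond between C8 and the terminal carbon C6, which holds the one hydrogen on that triple bond. C8 carries a methylene group, and that methylene leads to an amide nitrogen that also holds a methyl group and an acetyl group. The amide group takes no part in the bonds that the drawing changes.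

The step drawn here, read from left to right, is a 1,3-dipolar cycloaddition of a nitrone to an alkyne.

On the right of the arrow stands `CC(=O)N(C)C[C:8]1=[CH:6][O:5][N:4](C2CC2)[CH2:3]1`, with a five-membered ring that holds a nitrogen and an oxygen side by side. Two bonds form, C3-C8 and O5-C6. C3-N4 drops to a single bond, and C8-C6 drops to a double bond. The cyclopropyl ring stays on N4 and the side chain with the amide stays on C8. The drawing tells which atoms must meet: the methylene carbon C3 with C8, and the oxygen O5 with C6.

Now for what the drawing leaves open, and for the ground rules of the numbers. Unless something else is named, barriers are counted from the complex of the two partners and given in electronic energy, in the gas phase, at B3LYP-D3(BJ)/def2-SVP. Bond orders are Wiberg bond orders in the IAO basis and charges are IAO charges.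

Where along the path does the transition state lie? The transition state is reached at 42% of the stretch of the path in which the bonds change. Look there at the pairs C3 and C8, and O5 and C6. 42% of the way along the stretch of the path in which the bonds change, the electronic energy at B3LYP-D3(BJ)/def2-SVP in the gas phase lies 15.1 kcal/mol above the complex of the two partners; C3-C8 measures 2.21 Å (bond order 0.34), O5-C6 measures 2.08 Å (0.34).

How high does the climb to that transition state go? The climb is a barrier that comes to 15.1 kcal/mol above the complex of the two partners, in electronic energy at B3LYP-D3(BJ)/def2-SVP in the gas phase. Right beside it stands a barrier that comes to 18.3 kcal/mol above the complex of the two partners, in electronic energy at ωB97M-V/def2-TZVP//B3LYP-D3(BJ)/def2-SVP in the gas phase.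

How much of their change have C3-C8 and O5-C6 made at the transition state? The two forming bonds have made 32% of their change in bond order at the transition state, on average: by that measure (under 40% early, over 60% late) it is early; where it lies on the way, in per cent of the stretch, is another measure.

The path has a single stage. Now look at C3-C8 and O5-C6 once more, where the stretch closes. 100% of the way along the stretch of the path in which the bonds change, the electronic energy at B3LYP-D3(BJ)/def2-SVP in the gas phase lies 33.7 kcal/mol below the complex of the two partners; C3-C8 measures 1.56 Å (bond order 0.96), O5-C6 measures 1.43 Å (1.01). At 100% of that stretch the path is not yet at its end: the energy there lies 8.7 kcal/mol above the minimum at the product end of the path. The step as a whole comes to a reaction energy of -42.4 kcal/mol between the minima at the two ends of the path, in electronic energy at B3LYP-D3(BJ)/def2-SVP in the gas phase.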